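The reactant `[H]/[N:9]=[C:5](\O)[CH:6]=[C:1]=[NH:4]` is an open chain of five reacting atoms. At one end stands N9, an imine nitrogen that carries one hydrogen and is joined by a double bond to C5. C5 also bears the hydroxy group and is linked to C6, a carbon with one hydrogen. C6 is joined to C1, and C1 carries no hydrogen and ends the chain in a double bond to N4, which has one hydrogen of its own. In the product `O[c:5]1[cH:6][c-:1][nH+:4][nH:9]1` the two terminal nitrogens are bonded, so a five-membered ring has closed; as drawn, N4 bears a positive formal charge and C1 a negative one. The labelled equation is `[H]/[N:9]=[C:5](\O)[CH:6]=[C:1]=[NH:4]>>O[c:5]1[nH:9][nH+:4][c-:1][cH:6]1`. Only one bond is new: N9-N4 forms. No bond of the chain breaks.

From the structures alone, a forecaster expected a costly closure. The forecaster reasoned that a bond between two nitrogens is weak and that the lone pairs on both atoms would repel each other as the ends meet. It reasoned that the arm around C1 would have to bend away from linearity to bring N4 within reach of N9. The forecaster judged the charge-separated product to lie above the open chain in energy, and it concluded that the transition state should therefore look like the product. The forecaster thought that a single bond-forming event would leave no room for an intermediate or a second phase.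

To follow the path, two conventions are needed. For the energies, barriers are counted from the minimum at the reactant end of the path; unless something else is named they are given in electronic energy, in the gas phase, at B3LYP-D3(BJ)/def2-SVP. For the electronic quantities, charges are IAO charges and bond orders are Wiberg bond orders in the IAO basis. The thing to look at throughout is the separation of the two nitrogens. Near the reactant end of the stretch, at 23% of the stretch of the path in which the bonds change the electronic energy at B3LYP-D3(BJ)/def2-SVP in the gas phase is 32.2 kcal/mol above the minimum at the reactant end of the path, with N9-N4 at 2.17 Å (bond order 0.16). What to look at next is the top of the profile and its place on the path. The calculation locates the saddle point, in which the reacting atoms form a ring of five atoms, as follows: the transition state comes at 67% of the stretch of the path in which the bonds change. The climb to it comes out as a 43.6 kcal/mol barrier in electronic energy above the minimum at the reactant end of the path at B3LYP-D3(BJ)/def2-SVP in the gas phase. A single-point energy on the same geometries yields a 46.9 kcal/mol barrier in electronic energy above the minimum at the reactant end of the path at ωB97M-V/def2-TZVP//B3LYP-D3(BJ)/def2-SVP in the gas phase. Beyond the saddle point the ring is to be inspected once again, close to the product end, where at 99% of the stretch of the path in which the bonds change the electronic energy at B3LYP-D3(BJ)/def2-SVP in the gas phase is 36.6 kcal/mol above the minimum at the reactant end of the path, with N9-N4 at 1.48 Å (bond order 0.93).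

As to the height of the barrier, the blind forecast of 30.0 kcal/mol for the barrier in electronic energy above the minimum at the reactant end of the path at B3LYP-D3(BJ)/def2-SVP in the gas phase lies 13.6 kcal/mol under the calculated value. The blind forecast that the transition state would be late does not hold: judged by how far the bond changes have come, the transition state is central. On the course of the path, the forecast that the path would run in one stage holds: the path runs in one stage.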